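What has to happen to the atoms before any energy is worth quoting? In `CN(C)C(=O)[C:8]1=[CH:7][CH2:1][C:5](=[O:9])[CH2:6]1` two ring bonds to the carbonyl carbon are at stake: C1-C5 breaks, and C6-C5 breaks. That releases C5 and O9 as `[C-]#[O+]` and leaves an open chain, `CN(C)C(=O)[C:8]([CH:7]=[CH2:1])=[CH2:6]`. The drawn structures show the remaining changes. C1-C7 rises to a double bond. C8-C6 rises to a double bond. C7-C8 drops to a single bond. C5-O9 rises to a triple bond. The five-membered ring of the starting ketone is gone, and the dimethylamide group stays on C8 throughout.

Before a height is quoted, what must be known about it? From where it is counted, in which kind of energy, and on which structures. The convention is this: barriers are counted from the reactant at its lowest located minimum; unless something else is named they are given in electronic energy, in the gas phase, at B3LYP-D3(BJ)/def2-SVP. The saddle point and the minima on both sides were optimised at that level, and every other level named below is a single point on those structures.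

How high is the saddle point at the geometry's own level? The answer is a barrier of 51.7 kcal/mol in electronic energy above the reactant at its lowest located minimum at B3LYP-D3(BJ)/def2-SVP in the gas phase. And what does the step cost from end to end? The computed value is a 30.7 kcal/mol reaction energy in electronic energy between the separate, relaxed molecules of the two sides at B3LYP-D3(BJ)/def2-SVP in the gas phase.

Does that height depend on the level? How far does the number differ when the same structures are evaluated elsewhere? The levels are taken in the order of their names.

The start is the level that keeps the name of the geometry's own and changes the basis set, with a barrier of 48.0 kcal/mol in electronic energy above the reactant at its lowest located minimum at B3LYP-D3(BJ)/def2-TZVP//B3LYP-D3(BJ)/def2-SVP in the gas phase. As for the shift, in electronic energy in the gas phase, the change from B3LYP-D3(BJ)/def2-SVP to B3LYP-D3(BJ)/def2-TZVP//B3LYP-D3(BJ)/def2-SVP lowers the barrier, counted from the reactant at its lowest located minimum, by 3.7 kcal/mol. The end-to-end energy here is a 23.9 kcal/mol reaction energy in electronic energy between the separate, relaxed molecules of the two sides at B3LYP-D3(BJ)/def2-TZVP//B3LYP-D3(BJ)/def2-SVP in the gas phase.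

Next come two levels that share a name of their own. One yields a barrier of 50.9 kcal/mol in electronic energy above the reactant at its lowest located minimum at M06-2X/6-311+G(d,p)//B3LYP-D3(BJ)/def2-SVP in the gas phase. Against the geometry's own level, in electronic energy in the gas phase, the change from B3LYP-D3(BJ)/def2-SVP to M06-2X/6-311+G(d,p)//B3LYP-D3(BJ)/def2-SVP moves the barrier, counted from the reactant at its lowest located minimum, by 0.8 kcal/mol, which counts as about the same. Its companion returns a barrier of 51.0 kcal/mol in electronic energy above the reactant at its lowest located minimum at M06-2X/def2-TZVP//B3LYP-D3(BJ)/def2-SVP in the gas phase. Here, in electronic energy in the gas phase, the change from B3LYP-D3(BJ)/def2-SVP to M06-2X/def2-TZVP//B3LYP-D3(BJ)/def2-SVP moves the barrier, counted from the reactant at its lowest located minimum, by 0.7 kcal/mol, which counts as about the same.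

Two levels remain. What do they say of the same saddle point? For one of them, in electronic energy in the gas phase, the change from B3LYP-D3(BJ)/def2-SVP to ωB97M-V/def2-TZVP//B3LYP-D3(BJ)/def2-SVP raises the barrier, counted from the reactant at its lowest located minimum, by 1.8 kcal/mol. For the other, in electronic energy in the gas phase, the change from B3LYP-D3(BJ)/def2-SVP to ωB97X-D/6-311+G(d,p)//B3LYP-D3(BJ)/def2-SVP raises the barrier, counted from the reactant at its lowest located minimum, by 4.7 kcal/mol.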